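The question is which bonds change in the step below, how long they are at the transition state, and how high its barrier is.

Drawn, the step is `c1c2c(c(O)cc1O)[C@H]([C@@H]1c3cc([c:2]c(c3[C@@H](c3ccc(O)c(O)c3)[C@H]21)O)OC[CH:7]=[CH2:4])c1ccc(c(O)c1)O>>[CH2:4][C@H:7]1[c:2]2c(OC1)cc1[C@H]3[C@@H](c4c(cc(O)cc4[C@H]3[C@H](c3cc(c(O)cc3)O)c1c2O)O)c1ccc(c(c1)O)O`. C2 is a carbon of an aromatic ring and carries the radical. One ring neighbour of C2 bears a hydroxyl group, and the other bears the allyl ether oxygen. That oxygen is joined to a methylene group, which carries C7, the inner carbon of the alkene. C7 bears one hydrogen and C4 bears two. The rest of the molecule is a polycyclic frame with two dihydroxyphenyl groups and further hydroxyl groups, and none of these is bonded to C2 or C7.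

The change drawn is a closure of a five-membered ring by an aryl radical at an allyl group.

The alkene offers C2 two carbons, and the product shows which one is bonded: C7-C2 forms. C4-C7 becomes a single bond, and C4 is drawn as the radical methylene end. No bond breaks as drawn.

How far apart are C7 and C2 at the saddle point, and what has become of C4-C7 there? The open alkene shows C4-C7 measuring 1.32 Å at the path's start. The forming bond appears with C7-C2 measuring 2.35 Å in the transition structure, and the alkene bond with a C4-C7 distance of 1.34 Å at the saddle. The closed ring has a C7-C2 distance of 1.51 Å at the product end, and the methylene arm has a C4-C7 distance of 1.48 Å at the end of the path.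

What does this geometry cost in energy, and what is the energy balance of the step? The source of both energies and geometries is OrbMol v2 (a neural network potential). Here energies are gas-phase electronic energy, measured from the minimum on the reactant side. The closure faces a barrier of 1.5 kcal/mol. The calculation places the step at a reaction energy of -36.5 kcal/mol, between the minima at either end. The path was followed from one initial conformer. The potential was trained to match ωB97M-V with def2-TZVPD.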